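A: Look at the bonds first in this step: `[Pd+:6]([c:1]1n2c(scc2)nc1C(N1CCN(C(C1)=O)C1CCCC1)=O)(<-[OH:3][B-:4]1([c:5]2ccc(F)cc2)OCCO1)<-[P:2](C(C)C)(C(C)C)C(C)C>>[Pd:6](<-[OH:3][B:4]1OCCO1)(<-[P:2](C(C)C)(C(C)C)C(C)C)([c:5]1ccc(F)cc1)[c:1]1n2ccsc2nc1C(=O)N1CCN(C2CCCC2)C(=O)C1`.
B: The bond Pd6-C5 is completed, and C5-B4 is lost. The step is an aryl transfer from boron to palladium (a transmetalation).
A: All our numbers come from one place. The origin of coordinates and energies is OrbMol v2, which is a neural network potential.
B: Then read the start with me. What sits on palladium?
A: Pd6 holds C1, a ring carbon of a fused pair of five-membered rings that contains two nitrogens and a sulfur. The neighbouring ring carbon bears an amide, and the amide nitrogen belongs to a six-membered ring with a second nitrogen and a ring carbonyl. That second nitrogen carries a cyclopentyl group. Pd6 carries triisopropylphosphine through P2. Pd6 also holds O3, and the arrow says that O3 gives both electrons to the metal.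
B: And boron?
A: B4 has four neighbours: O3, which carries a hydrogen, the two oxygens of a five-membered ring closed by two methylene groups, and C5 of a para-fluorophenyl ring. The fluorophenyl group is the one that moves. The drawing puts a plus charge on Pd6 and a minus charge on B4, and at the finish neither atom carries a charge.
B: What does the drawing hold back about C5?
A: The drawing leaves it out, but C5 bridges B4 and Pd6 from the start.
B: How do the two reacting bonds run?
A: Pd6-C5 moves from 2.35 Å at the outset to 2.14 Å at the top and to 2.03 Å at the finish. C5-B4 goes from 1.64 Å at the outset to 2.00 Å at the top.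
B: And the other bonds to the metal?
A: Pd6-O3 is 2.11 Å at the outset and 2.15 Å at the top. Pd6-C1 moves from 1.95 Å through 1.95 Å at the top to 1.96 Å. At the outset Pd6-P2 is 2.27 Å, at the top 2.34 Å, at the finish 2.42 Å.
B: How are the groups arranged around Pd6?
A: At the top C5 stands opposite P2, and O3 opposite C1. At the top the angle P2-Pd6-C5 is 177°, at the finish 176°.
B: What is left after the transfer?
A: B4 holds O3 and its two ring oxygens, and Pd6 holds C1, C5, O3 and P2.
B: What stands behind the numbers?
A: The potential aims to copy ωB97M-V in def2-TZVPD.
B: And the energies?
A: Values are gas-phase electronic energy, counted from the first minimum. The path crosses a saddle point 11.6 kcal/mol above the start. The path was followed from a single starting conformer.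
B: Where does it end?
A: The end lies at -0.6 kcal/mol against the start, which counts as level.
B: What about the rest of the cycle?
A: The other steps of the cycle were not calculated.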